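Three groups sit on the reacting chain of the step `C/[N:3]=[CH:6]/[C:4](C(F)(F)F)=[C:2](/C)[CH3:9]>>C[NH:3]/[CH:6]=[C:4](/C(F)(F)F)[C:2](C)=[CH2:9]`: a methyl group on N3, a trifluoromethyl group on C4, and a methyl group on C2 beside C9, itself a methyl carbon. As drawn, from left to right, this step is a [1,5] sigmatropic shift of hydrogen from a methyl group, cis to the imine carbon and facing the lone pair of nitrogen, to the nitrogen of a 1-azadiene, giving a dienamine. The reactant is the azadiene, an uncharged open-chain imine whose two double bonds, C6-N3 and C2-C4, are joined by the single bond C4-C6. H9 is one of the three hydrogens on C9. The product is the dienamine, an uncharged isomer of the reactant with the same chain of heavy atoms. On the product side the new bond is H9-N3, and H9-C9 is gone. N3 is now an amine nitrogen carrying the former H9. C9 has two hydrogens left and closes the chain as a methylene end. Between these two atoms the drawn double bonds change places: C6-N3 drops to a single bond, and C4-C6 rises to a double bond. C2-C4 drops to a single bond, and C9-C2 rises to a double bond. The diene of the product runs through C6, C4, C2 and C9, with N3 attached at C6. The class is one in which one molecule becomes another; the level is B3LYP-D3(BJ)/def2-SVP in the gas phase, for geometries and harmonic frequencies too; the two reaction energies told here are taken between the reactant and the product, each at its lowest located minimum, as the product side's energy less the reactant side's; free energies are for ideal gases at 298.15 K, each species at 1 atm. This step has an electronic reaction energy of -2.2 kcal/mol; in free energy it stands at -0.8 kcal/mol: a correction of +1.4 kcal/mol. +0.5 kcal/mol is the entropy term by itself: with the count of molecules unchanged, translation carries over and rotation nearly so; zero-point energy and thermal enthalpy make up the other +0.9 kcal/mol of the correction. Leaving the class aside and counting all 14,077 computed steps in which one molecule becomes another, none larger than 26 non-hydrogen atoms, around a median of 0.0 kcal/mol, four in five of the corrections lie from -1.7 kcal/mol to +2.8 kcal/mol; so a step of no known class is estimated by its electronic reaction energy unchanged, with 2.8 kcal/mol as the margin. Among 71 counted steps of this class the median correction is +1.2 kcal/mol; +0.7 kcal/mol to +2.0 kcal/mol holds four in five; this step's own correction lies inside that range. To estimate the reaction energy in free energy of a further step of this class, add 1.2 kcal/mol to its electronic reaction energy and allow 0.8 kcal/mol, as far as that range reaches from the median; it is the correction's spread that the margin measures: how accurate the reaction energy is at this level is another matter. On this step the coarser rule adds nothing: -2.2 kcal/mol against -0.8 kcal/mol computed, 1.4 kcal/mol apart, inside the coarser rule's margin of 2.8 kcal/mol. With the class's median instead, -2.2 kcal/mol plus 1.2 kcal/mol makes -1.0 kcal/mol, 0.2 kcal/mol away from the computed -0.8 kcal/mol, inside the class's margin of 0.8 kcal/mol; the nearer estimate is the class's.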